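I start with the drawing: `CC(C)[C:8]([C:9](C)=[O:2])=[C:3]=[O:6].C1C[C:5](=[O:1])C1>>CC(C)[C:8]1=[C:9](C)[O:2][C:5]2(CCC2)[O:1][C:3]1=[O:6]`. On the left, C8 carries an isopropyl group and is joined to both C9 and C3. C9 carries a methyl group and the carbonyl oxygen O2. C3 is the ketene carbon, double-bonded to C8 and to O6. The partner is a ketone built on a four-membered ring: C5 is a ring atom and carries O1.

Now I read across to the right side. Two bonds form: O2-C5 and C3-O1. The product has a six-membered ring of C8, C9, O2, C5, O1 and C3. The four-membered ring stays on C5. C9-C8 rises to a double bond. O2-C9 drops to a single bond. C8-C3 drops to a single bond. C5-O1 drops to a single bond.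

As drawn, from left to right, this step is a [4+2] cycloaddition of an alpha-oxoketene with a carbonyl compound to a 1,3-dioxin-4-one.

I fix the ground next. The saddle point and the minima on both sides were optimised at B3LYP-D3(BJ)/def2-SVP, and every other level here is a single point on those structures. Two questions stay open. How high is this saddle point above the separated molecules? How far does that number differ from level to level?

What follows is electronic energy at B3LYP-D3(BJ)/def2-SVP in the gas phase wherever nothing else is named, with each barrier counted from the separated molecules.

I take the shifts before the barriers. I keep the functional and change the basis set, then keep the basis set and change the functional. In the calculation, going from B3LYP-D3(BJ)/def2-SVP to B3LYP-D3(BJ)/def2-TZVP//B3LYP-D3(BJ)/def2-SVP, in electronic energy in the gas phase, raises the barrier, counted from the separated molecules, by 5.1 kcal/mol. Then, in the computed energies, going from B3LYP-D3(BJ)/def2-SVP to PBE0-D3(BJ)/def2-SVP//B3LYP-D3(BJ)/def2-SVP, in electronic energy in the gas phase, moves the barrier, counted from the separated molecules, by 0.2 kcal/mol, which counts as about the same.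

Now the barriers themselves. As computed, keeping the structures of the saddle point and of the minima on both sides as B3LYP-D3(BJ)/def2-SVP gave them, the barrier in electronic energy above the separated molecules in the gas phase is 2.9 kcal/mol at B3LYP-D3(BJ)/def2-SVP, 8.0 kcal/mol at B3LYP-D3(BJ)/def2-TZVP and 2.7 kcal/mol at PBE0-D3(BJ)/def2-SVP.

One thing remains: how far apart do the two sides of the drawing lie at each level? The calculation arrives at a reaction energy of -29.5 kcal/mol in electronic energy between the separate, relaxed molecules of the two sides at B3LYP-D3(BJ)/def2-SVP in the gas phase. Next comes a reaction energy of -20.9 kcal/mol in electronic energy between the separate, relaxed molecules of the two sides at B3LYP-D3(BJ)/def2-TZVP//B3LYP-D3(BJ)/def2-SVP in the gas phase. I close with a reaction energy of -36.8 kcal/mol in electronic energy between the separate, relaxed molecules of the two sides at PBE0-D3(BJ)/def2-SVP//B3LYP-D3(BJ)/def2-SVP in the gas phase. Outside that comparison, ωB97M-V/def2-TZVP, which benchmarks usually find more accurate, gives this step a reaction energy of -28.8 kcal/mol on the same geometries. ωB97M-V/def2-TZVP also gives this step a barrier of 7.4 kcal/mol, though there it is not clearly the better level.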